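`c1ccc(-c2c[c:1]([O:4][CH2:3][CH:8]=[CH2:2])[cH:6][cH:9][cH:5]2)cc1`

Trust nothing but the drawing at the start, and read it atom by atom. C1 of the benzene ring carries O4, O4 carries the methylene carbon C3, and C3 runs on through C8 to C2, the terminal carbon of a double bond. C6, next to C1 in the ring, bears a hydrogen. The phenyl group stands on neither C1 nor C6: it sits on the ring carbon bonded to C5. The reaction: `c1ccc(-c2c[c:1]([O:4][CH2:3][CH:8]=[CH2:2])[cH:6][cH:9][cH:5]2)cc1>>C1=C(c2ccccc2)[CH:5]=[CH:9][C@H:6]([CH2:2][CH:8]=[CH2:3])[C:1]1=[O:4]`. As drawn, from left to right, this step is a Claisen-type [3,3]-sigmatropic rearrangement of an allyl vinyl or allyl aryl ether, sulfide or amine.

What does the drawing demand? C6-C2 forms and O4-C3 breaks. C1-O4 rises to a double bond, C3-C8 rises to a double bond, and C8-C2 drops to a single bond. Inside the ring, C6-C9 drops to a single bond and C9-C5 rises to a double bond. In the product C6 holds its hydrogen and the chain through C2, and C1 is a ketone carbon.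

What may one suppose from these structures alone? The forecaster reasoned that the ring would give up its benzene character in this step. The forecaster argued that this penalty would raise the barrier. The forecaster expected O4-C3 to be further along than C6-C2 at the transition state, so O4-C3 would change earlier. Because the step should cost energy overall, the forecaster expected a late transition state. The forecaster pictured one transition state with no intermediate, so the path would run in one stage.

Each of these claims now goes to the calculation. Unless something else is named, an energy here is an electronic energy at B3LYP-D3(BJ)/def2-SVP in the gas phase and a barrier is counted from the minimum at the reactant end of the path. The charges are IAO charges and the bond orders are of Wiberg's kind, in the IAO basis.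

How far apart do C6 and C2 stand, and O4 and C3, in mid-stretch? Once 50% of the stretch of the path in which the bonds change lies behind, the electronic energy at B3LYP-D3(BJ)/def2-SVP in the gas phase has come to 33.9 kcal/mol above the minimum at the reactant end of the path; C6-C2 measures 2.24 Å (bond order 0.33), O4-C3 measures 2.07 Å (0.34). And where does the transition state lie? The transition state lies at 54% of the stretch of the path in which the bonds change. Which bond moves first, C6-C2 or O4-C3? The blind forecast that O4-C3 would change before C6-C2 along the path holds: along the path O4-C3 changes before C6-C2. For each bond separately, O4-C3 is half changed at 40% of the stretch of the path in which the bonds change, and C6-C2 is half changed at 61% of that stretch. How far have the two bonds come at the transition state? The blind forecast that the transition state would be late does not hold: early or late is judged here by the bond orders: on average the two forming and breaking bonds have come 54% of their way at the transition state (early under 40%, late over 60%), which makes it central; the place on the way, in per cent of the stretch, is a second measure.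

What shape does the ring of six atoms take there? It is a chair: the six atoms in which the bonds form and break lie roughly as in the chair form of cyclohexane.

How high is the climb? The calculation returns a 39.8 kcal/mol barrier in electronic energy above the minimum at the reactant end of the path at ωB97M-V/def2-TZVP//B3LYP-D3(BJ)/def2-SVP in the gas phase. The path's own figure is a 34.0 kcal/mol barrier in electronic energy above the minimum at the reactant end of the path at B3LYP-D3(BJ)/def2-SVP in the gas phase. The blind forecast of 33.0 kcal/mol for the barrier in electronic energy above the minimum at the reactant end of the path at B3LYP-D3(BJ)/def2-SVP in the gas phase lies 1.0 kcal/mol under the calculated value and counts as a hit.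

What has become of C6-C2 and O4-C3 further on? Once 77% of the stretch of the path in which the bonds change lies behind, the electronic energy at B3LYP-D3(BJ)/def2-SVP in the gas phase has come to 28.6 kcal/mol above the minimum at the reactant end of the path; C6-C2 measures 1.91 Å (bond order 0.68), O4-C3 measures 2.33 Å (0.11). The point at 77% of that stretch is not the path's end: its energy stands 17.1 kcal/mol above the minimum at the product end of the path. For the whole step the calculation gives an 11.5 kcal/mol reaction energy in electronic energy between the minima at the two ends of the path at B3LYP-D3(BJ)/def2-SVP in the gas phase.

In how many stages does all this run? The blind forecast that the path would run in one stage holds: the path runs in one stage.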